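Read as drawn, the reaction `C[C@@:1]1([CH:7]=O)[CH:5]=[CH:9][CH:3]=[C:8]1C1CCCC1>>C[C:1]1=[C:8](C2CCCC2)[CH:3]=[CH:9][C@H:5]1[CH:7]=O` has its reacting atoms on a cyclopentadiene ring. The saturated ring carbon C1 carries a methyl group and a formyl group, whose carbon is C7; of its two ring neighbours, C8 carries a cyclopentyl group and C5 carries a hydrogen atom. As drawn, from left to right, this step is a [1,5]-sigmatropic shift of an acyl group around a cyclopentadiene ring.

The reactant `C[C@@:1]1([CH:7]=O)[CH:5]=[CH:9][CH:3]=[C:8]1C1CCCC1` has five ring atoms, running C1, C5, C9, C3, C8 and back to C1. C5 is doubly bonded to C9 and C3 to C8, and C9 and C3 are singly bonded to each other. C1 bears four carbon substituents, the methyl carbon, C7, C5 and C8, and it is the stereocentre of the reactant. C7 is bonded to C1, to a hydrogen atom and, by a double bond, to oxygen. C3 and C9 each bear one hydrogen atom.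

In the step, C7-C1 breaks and C7-C5 forms, so the formyl group ends up on the ring neighbour of C1. The formyl group stays intact, with its hydrogen atom and its oxygen atom in place. Within the ring, C5-C9 drops to a single bond and C3-C8 drops to a single bond. C1-C8 rises to a double bond and C9-C3 rises to a double bond.

The product `C[C:1]1=[C:8](C2CCCC2)[CH:3]=[CH:9][C@H:5]1[CH:7]=O` is again a cyclopentadiene, with C1, bearing the methyl group, doubly bonded to C8, which bears the cyclopentyl group, and with C5 as its saturated ring carbon, bearing a hydrogen atom and the formyl group; C5 is the stereocentre of the product.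

Counted from the reactant at its lowest located minimum: electronic energies, gas phase, geometries from B3LYP-D3(BJ)/def2-SVP throughout. This step's barrier is 13.5 kcal/mol at B3LYP/def2-SVP and 15.0 kcal/mol at B3LYP-D3(BJ)/def2-SVP: it moves by +1.5 kcal/mol. In its class, 60 steps computed alike, the same change comes to +0.3 kcal/mol in the median and to between -0.4 kcal/mol and +1.2 kcal/mol in eight of ten: this step lies over the upper end of that span. The class's median move, +0.3 kcal/mol, is small: what counts on a next step of this class computed alike is the allowance: the barrier at B3LYP/def2-SVP with the median added came within 0.9 kcal/mol of the barrier at B3LYP-D3(BJ)/def2-SVP in eight of ten or more of these steps. Held against this step: the sum, 13.8 kcal/mol, lies 1.2 kcal/mol from the barrier at B3LYP-D3(BJ)/def2-SVP, 15.0 kcal/mol: outside the allowance.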